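`O=[C:6]([CH:8]=[N+:9]=[N-:2])[CH2:7]CF>>[N:2]#[N:9].O=[C:6]=[CH:8][CH2:7]CF`

`O=[C:6]([CH:8]=[N+:9]=[N-:2])[CH2:7]Cc1ccc(Cl)cc1>>[N:2]#[N:9].O=[C:6]=[CH:8][CH2:7]Cc1ccc(Cl)cc1`

Read from left to right, both reactions drawn here are of one class: each is a Wolff rearrangement.

The single change between the two structures is one group: a fluorine atom in the fluoro member, a 4-chlorophenyl ring in the 4-chlorophenyl member. That group stands on the unlabelled methylene carbon bonded to C7, next to a reacting atom and on none of them. Everything else is common to the two reactants, each a diazoketone. The carbonyl carbon C6 carries the methylene carbon C7 on one side and the diazo carbon C8 on the other. C8 bears one hydrogen and a double bond to N9, and N9 is double bonded to the terminal N2; N9 has the formal positive charge and N2 the negative one. In each reaction C7-C8 forms, while C7-C6 and C8-N9 break. C7 thereby passes from C6 to C8 with its chain attached. C6-C8 rises to a double bond, and N2-N9 to a triple bond. The products are molecular nitrogen, made of N2 and N9, and a ketene in which C6 keeps its oxygen and C8 holds its hydrogen and the chain through C7. The fluoro member gives the ketene ending in the fluorine atom, the 4-chlorophenyl member the ketene ending in the ring.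

The level B3LYP-D3(BJ)/def2-SVP and the gas phase apply to every barrier here; the zero of both barriers is the reactant at its lowest located minimum; both kinds of energy rest on the geometries computed at B3LYP-D3(BJ)/def2-SVP, and the harmonic frequencies are computed there too; two barriers that lie 1.0 kcal/mol or less apart count as too close to call; a free energy here means 298.15 K and an ideal gas at 1 atm for every molecule.

In electronic energy one finds a barrier of 44.6 kcal/mol for the fluoro member and of 43.4 kcal/mol for the 4-chlorophenyl member: the two lie 1.2 kcal/mol apart, and the 4-chlorophenyl member has the lower barrier.

In free energy the barrier is 39.1 kcal/mol for the fluoro member and 38.4 kcal/mol for the 4-chlorophenyl member; at 0.7 kcal/mol apart the two are too close to call.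

The fluoro member's barrier moves by -5.5 kcal/mol from electronic energy to free energy, the 4-chlorophenyl member's by -5.0 kcal/mol; the 4-chlorophenyl member's barrier less the fluoro member's makes a gap of -1.2 kcal/mol before the change and of -0.7 kcal/mol after, a move of 0.5 kcal/mol.

With 65 pairs of 69 reactions of this class counted, by size, the median move is 5.0 kcal/mol for a barrier and 1.0 kcal/mol for a gap, and eight gaps of ten move by 1.9 kcal/mol or less; 24 of the pairs have a gap that is called in electronic energy: in free energy the order is kept in 16 of these, turned round in 1 and too close to call in 7; the class's count takes in this pair too.

If a further pair of this class is in question, the gap in electronic energy carries over to free energy as it is, within 1.9 kcal/mol in eight cases of ten; against a gap's 1.0 kcal/mol, a barrier's own median move is 5.0 kcal/mol: twice as much or more; none of these numbers says how accurate the harmonic treatment is.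

Worked on this pair: a move of 0.5 kcal/mol, within the allowance of 1.9 kcal/mol; and the order that is called in electronic energy cannot be called in free energy.

How often such an estimate holds was counted on some computed cases of the class; for further cases it may hold less often.

With the geometries unchanged, a better level, ωB97M-V/def2-TZVP, gives electronic barriers of 33.2 kcal/mol for the fluoro member and 32.9 kcal/mol for the 4-chlorophenyl member.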